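What sits around the reacting atoms? In the reactant `C[CH:6](C)[C@H:9](N)[CH:4]=O` the carbon C9 bears an amino group, the aldehyde carbon C4 and the carbon C6. C6 in turn bears two methyl groups and the hydrogen H6. Drawn for the second channel, `C[CH:6]([CH3:3])[C@H:9](N)[CH:4]=O`, one of those methyl carbons is C3.

Which bonds change in each channel? Both channels lose C9-C4, which breaks, and in both C9-C6 rises to a double bond. In channel 1, C6-H6 breaks and C4-H6 forms, giving `C[C:6](C)=[CH:9]N` and `[CH2:4]=O`. In channel 2, C6-C3 breaks and C3-C4 forms, giving `C/C=C/N` and `CC=O`. The reacting atoms form a ring of four atoms at either transition state.

What would one expect from the structures alone? The forecaster reasoned that a hydrogen should bridge two carbons with its round valence orbital at small cost. The forecaster argued that a methyl carbon would bind through a directional orbital, and that bridging it between two carbons should leave it distorted with weak overlap to both. It reasoned that the difference between the two product sides should be too small to offset this. The forecaster expected that channel 1 would have the lower barrier by a wide margin.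

How are the energies counted? Throughout, barriers are counted from the reactant as the data set optimised it on its own; unless something else is named they are given in electronic energy, in the gas phase, at B3LYP-D3/TZVP. The energies are the RGD1 data set's own, at B3LYP-D3/TZVP; the set assigned each saddle point to its reaction with a trained classifier and reports no path followed from any of them at a DFT level; bond orders and charges are ours, at B3LYP-D3(BJ)/def2-SVP on the data set's geometries.

Which barrier stands where? The blind forecast that channel 1 would have the lower barrier holds: the barrier in electronic energy at B3LYP-D3/TZVP in the gas phase (above the reactant as the data set optimised it on its own) on channel 1, 66.5 kcal/mol, is lower than that on channel 2, 85.1 kcal/mol. On the size of the gap: the blind forecast of 30.0 kcal/mol for the gap by which channel 1 would lie below the other, both barriers taken in electronic energy at B3LYP-D3/TZVP in the gas phase (above the reactant as the data set optimised it on its own), came out 11.4 kcal/mol too large.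

What do the changing bonds look like at the saddle point of channel 1? The optimised structure has lengths of 1.22 Å for C4-H6 and 1.72 Å for C6-H6 and 1.67 Å for C9-C4 at the transition state of channel 1. For what comes next, bond orders are Wiberg bond orders in the IAO basis, at B3LYP-D3(BJ)/def2-SVP on the data set's geometries. By that measure the three forming and breaking bonds have made 59% of their change in bond order on average at the transition state of channel 1. Among the single bonds, at the transition state of channel 1, C4-H6 is further along than C9-C4, and at the transition state of channel 1, C9-C4 is less advanced than C6-H6.

And at the saddle point of channel 2? There the calculation finds lengths of 1.89 Å for C3-C4 and 1.67 Å for C9-C4 and 2.28 Å for C6-C3 at the transition state of channel 2. Again the shared bond is set against the other two: at the transition state of channel 2, C3-C4 is further along than C9-C4, and at the transition state of channel 2, C6-C3 is further along than C9-C4.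

How do the two saddle points compare? In the mean change of the bonds, the mean share of their change in bond order that the three forming and breaking bonds have made at the transition state of channel 2, 51%, is smaller than that at the transition state of channel 1, 59%. On position, the transition state is central in both channels. On how evenly the bonds change, the synchronicity at the transition state of channel 1, 0.71, and that at the transition state of channel 2, 0.74, are about the same.

What of the product sides? The reaction energy in electronic energy at B3LYP-D3/TZVP in the gas phase (between the molecules of the two sides, each as the data set optimised it on its own) on channel 1, 24.2 kcal/mol, is higher than that on channel 2, 16.8 kcal/mol.

What can be said of the outcome? Between the two barriers told, the barrier in electronic energy at B3LYP-D3/TZVP in the gas phase (above the reactant as the data set optimised it on its own) of channel 2 lies 18.6 kcal/mol above that of channel 1. No winner is named among these channels: the data set holds further channels from this reactant that are not told here.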